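Seeing `C=CN(C)[C-]=[NH2+]` next to `C=C/N=C(\C)N`, the forecaster thought at once of a methyl group hopping from a nitrogen to the carbon next door. The labelled reaction is `C=C[N:4]([C-:9]=[NH2+])[CH3:6]>>C=C/[N:4]=[C:9](/N)[CH3:6]`. As drawn, the methyl carbon C6 sits on N4, and N4 also carries a vinyl group and the formally negative carbon C9, which in turn is double-bonded to a positively charged nitrogen bearing two hydrogens. In the product C6 sits on C9. The C6-N4 bond breaks, the C6-C9 bond forms, C9-N4 rises to a double bond, and the double bond from C9 to the nitrogen bearing two hydrogens drops to a single bond. The formal charges of the reactant are gone in the drawn product.

The forecaster reasoned that a plain methyl should be a poor migrating group, because it could not spread charge while bridging two atoms. It also reasoned that the amino nitrogen on C9 would steady the reactant more than the bridged arrangement, and that this should push the barrier up. The forecaster judged that the vinyl group on N4 would help the developing imine nitrogen only a little. Weighing these points, the forecaster expected a climb that could still be overcome.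

For the geometry, the forecaster pictured C6 hanging roughly evenly between N4 and C9 in a small ring, with both partial bonds expected to be stretched. It reasoned that the new bond to carbon should be the longer of the two, since bonds between two carbons would be longer by nature than bonds from carbon to nitrogen. The forecaster thought that the bridged arrangement would govern the geometry, and it guessed a central transition state.

Now to the computed structures. The three reacting atoms C6, N4 and C9 form a ring of three atoms at the saddle point. The bond that has to go starts from a C6-N4 distance of 1.46 Å at the reactant end of the path, and the optimised saddle point has a C6-N4 distance of 1.93 Å at the transition state. On this bond, the forecast of 1.95 Å for C6-N4 is 0.02 Å longer than the calculated value and counts as a hit. The bond being made shows a C6-C9 distance of 1.92 Å, on its way to a C6-C9 distance of 1.51 Å at the product end of the path. The blind forecast of 2.05 Å for C6-C9 at the transition state is 0.13 Å longer than the calculated value and counts as a hit.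

How far has the bonding itself changed at that point? A word on definitions comes with that question: the charges are IAO charges and the bond orders are of Wiberg's kind, in the IAO basis, at B3LYP-D3(BJ)/def2-SVP. The methyl carbon is tied to its two neighbours with a bond order of 0.50 for C6-C9 at the transition state and a bond order of 0.47 for C6-N4. The third side of the ring carries a bond order of 1.31 for C9-N4. In terms of progress, C6-C9 has covered 47% of the way to its product bond order, and C6-N4 has covered 54% of the way to its product bond order. For the pair, the two forming and breaking bonds have made 51% of their change in bond order on average, and the analysis assigns a synchronicity of 0.93 at the transition state. Along the path the bonds change in one stage. As to where the saddle point lies on the way, the blind forecast that the transition state would be central holds: the saddle point is central.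

The charges can be followed atom by atom. C9 goes from a charge of -0.14 e on C9 at the reactant end of the path to a charge of -0.03 e on C9 at the transition state. N4 goes from a charge of -0.11 e on N4 at the reactant end of the path to a charge of -0.24 e on N4 at the transition state. The migrating carbon has a charge of -0.30 e on C6 at the reactant end of the path and a charge of -0.31 e on C6 at the transition state.

That leaves the energies, and their convention is this: what follows is electronic energy at ωB97M-V/def2-TZVP on geometries from B3LYP-D3(BJ)/def2-SVP in the gas phase wherever nothing else is named, with each barrier counted from the minimum at the reactant end of the path. From end to end the calculation finds a reaction energy in electronic energy between the minima at the two ends of the path at ωB97M-V/def2-TZVP//B3LYP-D3(BJ)/def2-SVP in the gas phase that comes to -33.5 kcal/mol. Getting the methyl group across costs a 59.0 kcal/mol barrier in electronic energy above the minimum at the reactant end of the path at ωB97M-V/def2-TZVP//B3LYP-D3(BJ)/def2-SVP in the gas phase. For that climb, the blind forecast of 30.0 kcal/mol for the barrier in electronic energy above the minimum at the reactant end of the path at ωB97M-V/def2-TZVP//B3LYP-D3(BJ)/def2-SVP in the gas phase lies 29.0 kcal/mol under the calculated value.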